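The reaction as drawn is `CN(C)C(=O)[C@@H:5]1[CH2:8][CH2:1][C:2]1=O>>CN(C)C(=O)[CH:5]=[CH2:8].O=[C:2]=[CH2:1]`, and a dimethylamide group sits on C5 through its carbonyl carbon, while a ketone oxygen sits on C2, the ring neighbour of C5. As drawn, from left to right, this step is a [2+2] cycloreversion of a cyclobutanone to a ketene and an alkene. The reactant `CN(C)C(=O)[C@@H:5]1[CH2:8][CH2:1][C:2]1=O` has a ring of four carbon atoms. That ring runs from C5 to C8, on to C1, on to C2 and back to C5. Both C8 and C1 are methylene carbons, and C5 bears one hydrogen and is drawn as a stereocentre. The product side has two separate molecules. One is `[CH2:8]=[CH:5]C(=O)N(C)C`, which contains C5 and C8: an alkene with the dimethylamide group on C5 and with C8 as its methylene end. C5 is no longer a stereocentre in this molecule. The other is `[CH2:1]=[C:2]=O`, which contains C1 and C2: C2 bears the oxygen, and C1 is a methylene end. Two bonds break, C1-C8 and C5-C2, and each of them joins an atom of one product to an atom of the other. On the product side, C8-C5 is a double bond and C1-C2 is a double bond. Only the level of the energy changes: the geometries are those of B3LYP-D3(BJ)/def2-SVP; all energies are electronic energies in the gas phase; by reaction energy is meant the difference between the separate, relaxed molecules of the two sides. The reaction energy of this step is 30.5 kcal/mol at B3LYP-D3(BJ)/def2-SVP, 22.9 kcal/mol at B3LYP-D3(BJ)/def2-TZVP: the reaction energy shifts by -7.6 kcal/mol. For this class (53 counted steps), shifts run from -7.3 kcal/mol to -6.1 kcal/mol in eight cases of ten, with a median of -6.6 kcal/mol; this step, one of those counted, lies under that span. Given a further step of the class, the estimate of the reaction energy at B3LYP-D3(BJ)/def2-TZVP is the value at B3LYP-D3(BJ)/def2-SVP less 6.6 kcal/mol, with a margin of 0.7 kcal/mol, that span's farthest reach from its median; the margin tells how well the one level can stand in for the other in this class, not how accurate either is. For this step the rule yields 30.5 kcal/mol less 6.6 kcal/mol, that is 23.9 kcal/mol; at B3LYP-D3(BJ)/def2-TZVP the calculation gives 22.9 kcal/mol, a gap of 1.0 kcal/mol, outside the margin.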